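`COC(=O)CC[C@:8]1([Cl:9])[N:5]=[N:7]1`

At the saddle point of this step, how far have the two ring bonds to C8 stretched, and how high does the path climb to get there? The reaction as drawn is `COC(=O)CC[C@:8]1([Cl:9])[N:5]=[N:7]1>>COC(=O)CC[C:8][Cl:9].[N:5]#[N:7]`. The step drawn here, read from left to right, is a loss of dinitrogen from a diazirine to a carbene.

C8 sits in a three-membered ring with N5 and N7, and those two nitrogens are joined by a double bond. The same carbon bears the chlorine Cl9 and a chain of two methylene groups that ends in the methyl ester group. C8-N5 and C8-N7 both have to break; N5 and N7 leave as the triple-bonded molecule on the product side, and C8 keeps Cl9 and the chain.

The optimised reactant has C8-N5 at 1.45 Å at the reactant end of the path and C8-N7 at 1.45 Å. Do the two bonds stretch by equal amounts on the way to the saddle point? That structure, with a single imaginary frequency of 515i cm-1, has C8-N5 at 1.76 Å and C8-N7 at 2.06 Å at the transition state.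

Bond orders give a second measure of the same question. The bond orders are of Wiberg's kind, in the IAO basis and the charges are IAO charges, at B3LYP-D3(BJ)/def2-SVP. Here the bond order of C8-N5 at the transition state, 0.64, is larger than that of C8-N7, 0.51. C8-N5 has made 34% of its change in bond order at the transition state, and C8-N7 has made 47% of its change in bond order. On average the two breaking bonds stand at 40% of their change in bond order, and the transition state is central. The path has a single stage.

What of the bond between the two nitrogens and the bond to chlorine? The same structure has an N5-N7 bond order of 2.39 at the transition state and a C8-Cl9 bond order of 1.14. And how does the charge on the central carbon respond? The calculation places 0.16 e on C8 at the reactant end of the path and -0.05 e on C8 at the transition state.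

How high, then, is the climb to this structure? Barriers are counted from the reactant at its lowest located minimum; unless something else is named they are given in electronic energy, in the gas phase, at ωB97M-V/def2-TZVP//B3LYP-D3(BJ)/def2-SVP. The step requires a barrier in electronic energy above the reactant at its lowest located minimum at ωB97M-V/def2-TZVP//B3LYP-D3(BJ)/def2-SVP in the gas phase that comes to 35.1 kcal/mol. What does a continuum solvent do to this height? Going from the gas phase to a conductor-like polarizable continuum model of acetonitrile at B3LYP-D3(BJ)/def2-SVP, in electronic energy, moves the barrier, counted from the reactant at its lowest located minimum, by 0.3 kcal/mol, which counts as about the same. And where does the step end, with the carbene and dinitrogen apart? It closes with a reaction energy in electronic energy between the separate, relaxed molecules of the two sides at ωB97M-V/def2-TZVP//B3LYP-D3(BJ)/def2-SVP in the gas phase that comes to 8.2 kcal/mol.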